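A: Start with the drawing: `C[Si](C)(C)[C:2]([CH2:6][CH2:4][C:5](Cl)=[CH2:9])=[CH2:3]>>C[Si](C)(C)[C:2](=[CH2:6])[CH2:3][CH2:9][C:5](Cl)=[CH2:4]`. The trimethylsilyl group sits on C2 and the chlorine on C5. Each of these two carbons also carries a methylene end by a double bond, C3 on C2 and C9 on C5. The remaining methylene carbons, C6 on C2 and C4 on C5, are joined to each other.

B: Which bonds must change?

A: C4-C6 breaks and C9-C3 forms. C5-C4 rises to a double bond, and so does C6-C2. C9-C5 drops to a single bond, and so does C2-C3. At the transition state the reacting atoms form a ring of six atoms, a chair.

As drawn, from left to right, this step is a Cope rearrangement.

The molecules on the two sides of this step are the same, though atoms have changed places: the step is degenerate.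

B: What would one expect from these structures?

A: The forecaster reasoned that C2 and C5 would carry the developing odd-electron character. It argued that the chlorine and the silyl group should stabilise that character. The barrier should then sit a bit under that of the bare hexadiene. It assumed that folding from the lowest minimum would add to the barrier. The forecaster judged the product to have the same connectivity as the reactant, and it concluded that the two sides would be equal in energy.

B: Then let us fix the terms for the numbers.

A: The setting, unless another is named: electronic energy, ωB97M-V/def2-TZVP//B3LYP-D3(BJ)/def2-SVP, the gas phase, with a barrier measured from the reactant at its lowest located minimum.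

B: And the barrier itself?

A: The calculation gives a barrier of 34.2 kcal/mol at ωB97M-V/def2-TZVP//B3LYP-D3(BJ)/def2-SVP in the gas phase, in electronic energy, above the reactant at its lowest located minimum. The blind forecast of 31.0 kcal/mol for the barrier in electronic energy above the reactant at its lowest located minimum at ωB97M-V/def2-TZVP//B3LYP-D3(BJ)/def2-SVP in the gas phase turned out 3.2 kcal/mol too low.

B: That was bare electronic energy. What comes with zero-point energy?

A: Next comes a barrier of 33.9 kcal/mol at ωB97M-V/def2-TZVP//B3LYP-D3(BJ)/def2-SVP in the gas phase, in electronic energy with zero-point energy, above the reactant at its lowest located minimum.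

B: And the enthalpy?

A: The enthalpy of activation is the difference in enthalpy between the saddle point and the reactant, with the thermal terms and the pressure-volume term included. For this step the calculation has a barrier of 33.3 kcal/mol at ωB97M-V/def2-TZVP//B3LYP-D3(BJ)/def2-SVP in the gas phase, in enthalpy, above the reactant at its lowest located minimum.

B: Free energy?

A: The harmonic treatment gives a barrier of 35.1 kcal/mol at ωB97M-V/def2-TZVP//B3LYP-D3(BJ)/def2-SVP in the gas phase, in free energy (harmonic, 1 atm), above the reactant at its lowest located minimum. A change of low-mode treatment and of standard state brings a barrier of 34.6 kcal/mol at ωB97M-V/def2-TZVP//B3LYP-D3(BJ)/def2-SVP in the gas phase, in free energy (low modes after Grimme, 1 M), above the reactant at its lowest located minimum.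

B: What do other levels say on the same geometries?

A: The barrier in electronic energy above the reactant at its lowest located minimum in the gas phase, always with the saddle point and the minima on both sides as optimised at B3LYP-D3(BJ)/def2-SVP, comes to 29.5 kcal/mol at B3LYP-D3(BJ)/def2-SVP, 29.5 kcal/mol at B3LYP/6-31G(d), 30.5 kcal/mol at M06-2X/6-31G(d), 32.5 kcal/mol at ωB97X-D/def2-SVP and 34.2 kcal/mol at ωB97M-V/def2-TZVP.

B: And a solvent?

A: The barrier, counted from the reactant at its lowest located minimum, moves by 0.9 kcal/mol on the way from the gas phase into the SMD (solvation model based on density) continuum model of acetonitrile, at B3LYP-D3(BJ)/def2-SVP, in electronic energy: the two values count as about the same. The second solvent comes next: the barrier, counted from the reactant at its lowest located minimum, moves by 1.0 kcal/mol on the way from the gas phase into the SMD (solvation model based on density) continuum model of toluene, at B3LYP-D3(BJ)/def2-SVP, in electronic energy: the two values count as about the same.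

B: Where does the step lead?

A: The step has a 0.1 kcal/mol reaction energy at ωB97M-V/def2-TZVP//B3LYP-D3(BJ)/def2-SVP in the gas phase, in electronic energy, between the minima at the two ends of the path. The blind forecast of 0.0 kcal/mol for the reaction energy in electronic energy between the reactant and the product, each at its lowest located minimum at ωB97M-V/def2-TZVP//B3LYP-D3(BJ)/def2-SVP in the gas phase turned out exactly right, which counts as a hit.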